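`CO/[CH:4]=[CH:6]/[CH:8]=[CH2:3].N#C[CH:7]=[CH2:9]>>CO[C@H:4]1[CH:6]=[CH:8][CH2:3][CH2:9][C@H:7]1C#N`

`CO/[CH:4]=[CH:6]/[CH:8]=[CH2:3].CN(C)C(=O)[CH:7]=[CH2:9]>>CO[C@H:4]1[CH:6]=[CH:8][CH2:3][CH2:9][C@H:7]1C(=O)N(C)C`

Each of the two reactions drawn here, read from left to right, is a Diels-Alder reaction.

Both reactions start from the same diene, a butadiene whose four chain carbons run C3, C8, C6, C4, with a methoxy group on C4, and both take a monosubstituted alkene as partner, with a methylene end at C9 and a substituent on C7. In both, two bonds form: C3-C9 joins the two methylene ends, and C4-C7 joins the methoxy-bearing carbon to the substituted alkene carbon. No bond breaks. C3-C8, C6-C4 and C9-C7 each drop to a single bond, and C8-C6 rises to a double bond. The one change lies in the substituent. In the cyano member the partner is acrylonitrile, with a cyano group on C7; in the dimethylcarbamoyl member it is the dimethylamide of acrylic acid, with a dimethylcarbamoyl group on C7, its carbonyl carbon bonded to C7 and its nitrogen bearing two methyl groups. The varied group stands directly on an atom of the new bond C4-C7, while C9 bears only hydrogens. Each product is a cyclohexene, a ring of six carbons, in which the methoxy group on C4 and the varied group on C7 occupy neighbouring ring atoms.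

Two barriers that lie 1.0 kcal/mol or less apart count as too close to call; a barrier means, for both members, the height above the separated molecules; the barriers are given at B3LYP-D3(BJ)/def2-SVP, in the gas phase, all of them; the geometries come from B3LYP-D3(BJ)/def2-SVP for both kinds of energy, the harmonic frequencies from the same level; a free energy here means 298.15 K and an ideal gas at 1 atm for every molecule; from two separated molecules a barrier in free energy also counts the free motion that is lost when the two move as one at the saddle point, which the electronic energy leaves out. In electronic energy, the cyano member has a barrier of 9.8 kcal/mol and the dimethylcarbamoyl member one of 7.4 kcal/mol: the two lie 2.4 kcal/mol apart, and the dimethylcarbamoyl member has the lower barrier. In free energy the calculation gives 24.7 kcal/mol for the cyano member and 23.7 kcal/mol for the dimethylcarbamoyl member; with 1.0 kcal/mol between the two, the barriers are too close to call. Between electronic energy and free energy the two barriers move by +14.9 kcal/mol (the cyano member) and +16.3 kcal/mol (the dimethylcarbamoyl member); the gap, the dimethylcarbamoyl member's barrier less the cyano member's, goes from -2.4 kcal/mol to -1.0 kcal/mol: a move of 1.4 kcal/mol. Among 3,505 counted pairs that 3,749 reactions of the class form, a barrier's move has a median size of 15.0 kcal/mol, a gap's move one of 0.3 kcal/mol, and eight of ten gaps move by no more than 0.7 kcal/mol; 2,051 of the pairs have a gap that is called in electronic energy: in free energy the order is kept in 1,832 of these, turned round in 1 and too close to call in 218; this pair is among those counted. As for a further pair of this class, the gap in electronic energy carries over to free energy as it is, within 0.7 kcal/mol in eight cases of ten; a single barrier is another matter: its median move, 15.0 kcal/mol, is at least twice the gap's, 0.3 kcal/mol; these numbers leave aside how near the harmonic treatment comes to the truth. For this pair the gap's move is 1.4 kcal/mol: beyond the 0.7 kcal/mol that covers eight cases of ten; and the order that is called in electronic energy cannot be called in free energy.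

How often such an estimate holds was counted on some computed cases of the class; for further cases it may hold less often.

On the same geometries the more reliable ωB97M-V/def2-TZVP gives electronic barriers of 17.1 kcal/mol for the cyano member and 14.9 kcal/mol for the dimethylcarbamoyl member.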